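`C[C:3]1=[CH:9][CH2:11][C:6](c2cccc(C#N)c2)=[CH:2][CH2:5]1`

At the reactant end of the path the molecule is a six-membered carbon ring with two double bonds in it, C3-C9 and C2-C6, and two ring carbons, C5 and C11, that each bear two hydrogens. A methyl group stands on C3. C6 carries a second ring, a phenyl ring with a cyano group at its meta position. Going round the ring the atoms run C3, C9, C11, C6, C2, C5, so C5 and C11 are three bonds apart either way. One of the hydrogens on C11 is named H11, and one of those on C5 is named H5.

The step as drawn is `C[C:3]1=[CH:9][CH2:11][C:6](c2cccc(C#N)c2)=[CH:2][CH2:5]1>>C[c:3]1[cH:9][cH:11][c:6](-c2cccc(C#N)c2)[cH:2][cH:5]1.[H][H]`.

As drawn, from left to right, this step is a loss of dihydrogen from a cyclohexa-1,4-diene to an arene.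

Reading the two sides, H11-H5 forms, H11-C11 breaks and C5-H5 breaks: one new bond and two lost. H11 and H5 stand on different carbons, and the new bond joins them into a free molecule of dihydrogen. On the product side the ring C3, C9, C11, C6, C2, C5 is an arene ring, with the methyl group and the cyanophenyl ring still in their places.

For all that comes next, the level is B3LYP-D3(BJ)/def2-SVP in the gas phase and the energies are given in electronic energy, unless something else is named; a barrier is counted from the minimum at the reactant end of the path. The bond orders are of Wiberg's kind, in the IAO basis. Where do H11 and H5 stand near the start of the stretch? In the calculation, at 1% of the stretch of the path in which the bonds change the electronic energy at B3LYP-D3(BJ)/def2-SVP in the gas phase is 20.9 kcal/mol above the minimum at the reactant end of the path, with H11-H5 at 1.62 Å (bond order 0.04), H11-C11 at 1.15 Å (0.87), C5-H5 at 1.15 Å (0.86).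

The path runs in one stage. Where does the transition state lie? The transition state comes at 35% of the stretch of the path in which the bonds change, and judged by how far the bond changes have come, the transition state is central. The climb to that saddle point comes to a barrier of 46.5 kcal/mol in electronic energy above the minimum at the reactant end of the path at B3LYP-D3(BJ)/def2-SVP in the gas phase, set beside a barrier of 50.1 kcal/mol in electronic energy above the minimum at the reactant end of the path at ωB97M-V/def2-TZVP//B3LYP-D3(BJ)/def2-SVP in the gas phase.

Two bonds break in this step, one at C5 and one at C11. Do they change together or one after the other? Along the path C5-H5 and H11-C11 change together. C5-H5 and H11-C11 are about equally far along at the transition state.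

That leaves the one bond that forms, between the two hydrogens. At what point of the stretch has H11-H5 come to the middle of its change? H11-H5 is half changed at 39% of the stretch of the path in which the bonds change.

Now the bond to look at is H11-H5 once more, with C11 and C5 beside it. In the calculation, at 95% of the stretch of the path in which the bonds change the electronic energy at B3LYP-D3(BJ)/def2-SVP in the gas phase is 22.7 kcal/mol above the minimum at the reactant end of the path, with H11-H5 at 0.77 Å (bond order 0.93), H11-C11 at 2.10 Å (0.05), C5-H5 at 2.10 Å (0.05).

The point at 95% of that stretch is not the path's end: its energy stands 24.2 kcal/mol above the minimum at the product end of the path. The calculation gives a -1.5 kcal/mol reaction energy in electronic energy between the minima at the two ends of the path at B3LYP-D3(BJ)/def2-SVP in the gas phase.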